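The step as drawn runs `CN(C)C(=O)c1c[cH:3][cH:8][cH:4][c:1]1[O:11][CH2:9][CH:5]=[CH2:10]>>CN(C)C(=O)C1=C[CH:3]=[CH:8][C@@H:4]([CH2:10][CH:5]=[CH2:9])[C:1]1=[O:11]`. On the left stands a benzene ring with two neighbouring substituents. C1 carries O11, and O11 carries an allyl group whose chain runs from the methylene carbon C9 through C5 to the terminal methylene carbon C10. The ring carbon on one side of C1 bears the dimethylamide group. On the other side of C1 lies C4, which bears a hydrogen, and along the ring from C4 come C8 and C3, each with a hydrogen of its own. A chain of bonds thus runs from C4 through C1, O11, C9 and C5 to C10, and the new bond joins the two ends of that chain.

The step drawn here, read from left to right, is a Claisen-type [3,3]-sigmatropic rearrangement of an allyl vinyl or allyl aryl ether, sulfide or amine.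

On the right, C4 holds its hydrogen and the allyl group, now attached through C10, and C1 is a carbonyl carbon with O11 as its oxygen. The new bond is C4-C10, and O11-C9 breaks. In the drawing, C1-O11 rises to a double bond, and so does C9-C5, while C5-C10 drops to a single bond. Within the ring, C4-C1 and C4-C8 drop to single bonds, and C8-C3 rises to a double bond.

Bond orders are Wiberg bond orders in the IAO basis and charges are IAO charges. The setting, unless another is named: electronic energy, B3LYP-D3(BJ)/def2-SVP, the gas phase, with a barrier measured from the minimum at the reactant end of the path. The atoms to look at are C4 and C10 on one side, O11 and C9 on the other. 26% of the way along the stretch of the path in which the bonds change, the electronic energy at B3LYP-D3(BJ)/def2-SVP in the gas phase lies 27.0 kcal/mol above the minimum at the reactant end of the path; C4-C10 measures 2.61 Å (bond order 0.09), O11-C9 measures 1.92 Å (0.55).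

The saddle point comes next, with the same four atoms in view. How high does the path climb? The climb comes out as a barrier of 33.7 kcal/mol in electronic energy above the minimum at the reactant end of the path at B3LYP-D3(BJ)/def2-SVP in the gas phase. Beside it stands a barrier of 41.6 kcal/mol in electronic energy above the minimum at the reactant end of the path at ωB97M-V/def2-TZVP//B3LYP-D3(BJ)/def2-SVP in the gas phase.

The shape at the saddle point is a boat. Where along the path does this transition state lie? The transition state is reached at 56% of the stretch of the path in which the bonds change. The two forming and breaking bonds have made 57% of their change in bond order at the transition state, on average: by that measure (under 40% early, over 60% late) it is central; where it lies on the way, in per cent of the stretch, is another measure.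

One bond forms at C4 and one breaks at O11 within this stretch. Do they change together or one after the other? Along the path O11-C9 changes before C4-C10. O11-C9 has made half of its change by 33% of the stretch of the path in which the bonds change, and C4-C10 has made half of its change by 67% of that stretch. Along the path the bonds change in one stage.

Now back to C10 at C4, and to C9 at O11. 74% of the way along the stretch of the path in which the bonds change, the electronic energy at B3LYP-D3(BJ)/def2-SVP in the gas phase lies 31.5 kcal/mol above the minimum at the reactant end of the path; C4-C10 measures 2.06 Å (bond order 0.56), O11-C9 measures 2.47 Å (0.09).

From the point at 74% of that stretch the energy has 20.4 kcal/mol yet to fall to the minimum at the product end of the path. The calculation gives a reaction energy of 11.1 kcal/mol in electronic energy between the minima at the two ends of the path at B3LYP-D3(BJ)/def2-SVP in the gas phase.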